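`COC(=O)c1ccc(/[CH:9]=[CH:7]\[CH2:5][O:8][CH:2]=[CH2:4])cc1`

Which barrier results when the 4-(methoxycarbonyl)phenyl group on C9 of the ether `[CH2:4]=[CH:2][O:8][CH2:5]/[CH:7]=[CH:9]\c1ccc(C(=O)OC)cc1` is replaced by the cyanomethyl group of `C=COC/C=C\CC#N`, and what differs at the transition state?

The varied group sits on C9, an atom that gains a bond. In the 4-(methoxycarbonyl)phenyl member C9 carries a benzene ring directly, with the ester group at the opposite ring position; in the cyanomethyl member C9 carries a methylene carbon that bears the cyano group. In both molecules O8 joins the vinyl carbon C2 to the methylene carbon C5, C5 is bonded to C7, and C7 carries the double bond to C9. The reaction, written for the 4-(methoxycarbonyl)phenyl member, is `COC(=O)c1ccc(/[CH:9]=[CH:7]\[CH2:5][O:8][CH:2]=[CH2:4])cc1>>COC(=O)c1ccc([C@H:9]([CH2:4][CH:2]=[O:8])[CH:7]=[CH2:5])cc1`. C4-C9 forms and O8-C5 breaks, while C2-O8 and C5-C7 each rise to a double bond and C4-C2 and C7-C9 each drop to a single bond. The six atoms C2, C4, C9, C7, C5 and O8 form a ring at the transition state, a chair in both members.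

The forecaster reasoned that the benzene ring would be conjugated with C7-C9 in the reactant and that this conjugation would be largely lost at the transition state. It thought the ester group would limit what the ring could give back at C9. The forecaster thought that a flat ring would also take up more room in the chair than a slender saturated arm. The forecaster argued that the saturated arm of the cyanomethyl member would offer no such conjugation and would sit in the chair with ease. The forecaster concluded that the cyanomethyl member would have the lower barrier, and it guessed a gap between the two.

What follows is electronic energy at ωB97M-V/def2-TZVP on geometries from B3LYP-D3(BJ)/def2-SVP in the gas phase wherever nothing else is named, with each barrier counted from the reactant at its lowest located minimum. The blind forecast that the cyanomethyl member would have the lower barrier holds: the barrier in electronic energy above the reactant at its lowest located minimum at ωB97M-V/def2-TZVP//B3LYP-D3(BJ)/def2-SVP in the gas phase for the 4-(methoxycarbonyl)phenyl member, 36.1 kcal/mol, is higher than that for the cyanomethyl member, 33.3 kcal/mol. On the size of the gap, the blind forecast of 2.0 kcal/mol for the gap by which the cyanomethyl member would lie below the other, both barriers taken in electronic energy above the reactant at its lowest located minimum at ωB97M-V/def2-TZVP//B3LYP-D3(BJ)/def2-SVP in the gas phase, came out 0.8 kcal/mol too small, which counts as a hit. In the calculation, the barrier in electronic energy above the reactant at its lowest located minimum at ωB97M-V/def2-TZVP//B3LYP-D3(BJ)/def2-SVP in the gas phase of the 4-(methoxycarbonyl)phenyl member lies 2.8 kcal/mol above that of the cyanomethyl member.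

The group stands on C9. The bond to look at next is C4-C9, the new bond at that atom. By bond order is meant the Wiberg bond order in the IAO basis, at B3LYP-D3(BJ)/def2-SVP. In the optimised structures, C4-C9 at the transition state of the 4-(methoxycarbonyl)phenyl member, 2.41 Å, is longer than that bond at the transition state of the cyanomethyl member, 2.36 Å. As for progress, the share of its change in bond order that C4-C9 has made at the transition state of the cyanomethyl member, 31%, and that at the transition state of the 4-(methoxycarbonyl)phenyl member, 29%, are about the same.

The other bond to ask about is O8-C5, which breaks in the same step. Here O8-C5 at the transition state of the cyanomethyl member, 1.91 Å, is shorter than that bond at the transition state of the 4-(methoxycarbonyl)phenyl member, 1.98 Å. In terms of bond order, O8-C5 stands at 59% of its change in bond order at the transition state of the 4-(methoxycarbonyl)phenyl member, and O8-C5 stands at 54% of its change in bond order at the transition state of the cyanomethyl member. Within each member, O8-C5 is further along than C4-C9 at the transition state of the 4-(methoxycarbonyl)phenyl member, and at the transition state of the cyanomethyl member, O8-C5 is further along than C4-C9. Along the path, the transition state is central in both members.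

The step ends at the aldehydes `C=C[C@@H](CC=O)c1ccc(C(=O)OC)cc1` and `C=C[C@@H](CC#N)CC=O`. For the whole step, the reaction energy in electronic energy between the separate, relaxed molecules of the two sides at ωB97M-V/def2-TZVP//B3LYP-D3(BJ)/def2-SVP in the gas phase for the cyanomethyl member, -19.7 kcal/mol, is lower than that for the 4-(methoxycarbonyl)phenyl member, -15.7 kcal/mol. On the geometries' own terms, the barrier in electronic energy above the reactant at its lowest located minimum at B3LYP-D3(BJ)/def2-SVP in the gas phase for the 4-(methoxycarbonyl)phenyl member, 30.4 kcal/mol, is higher than that for the cyanomethyl member, 27.8 kcal/mol.

Does the O8-C5 distance at the transition state go along with the barrier here?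

In this pair the lower barrier in electronic energy above the reactant at its lowest located minimum at ωB97M-V/def2-TZVP//B3LYP-D3(BJ)/def2-SVP in the gas phase goes with the shorter O8-C5 distance at the transition state.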